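`C1COC([C:8]([O:5][CH2:3][CH:7]=[CH2:9])=[CH2:1])O1`

The bond to be made is C1-C9, between the two terminal methylene carbons of the reactant, and the bond to be broken is O5-C3, between the ether oxygen and the methylene carbon of its allyl arm. In the same step, C8-O5 and C3-C7 each rise to a double bond, and C1-C8 and C7-C9 each drop to a single bond. The reactant is `C=CCOC(=C)C1OCCO1`, which with its labels reads `C1COC([C:8]([O:5][CH2:3][CH:7]=[CH2:9])=[CH2:1])O1`. Its oxygen O5 carries two carbon arms. One arm is the allyl group: the methylene carbon C3, then the ring-free methine carbon C7, then the terminal methylene carbon C9, with a double bond between C7 and C9. The other arm begins at C8, which carries no hydrogen. Besides O5, C8 bears the terminal methylene carbon C1 through a double bond and a saturated five-membered ring through a single bond. That ring is a dioxolane, made of two oxygens and three carbons. The ring carbon attached to C8 stands between the two ring oxygens and carries one hydrogen, and the other two ring carbons are methylene groups. C1, C3, C7 and C9 carry hydrogen alone apart from their chain partners. At the transition state the reacting atoms, in the sequence C1, C8, O5, C3, C7, C9, form a ring of six atoms with a boat shape. The product is `C=CCCC(=O)C1OCCO1`, an isomer of the reactant and a ketone, and the whole change is `C1COC([C:8]([O:5][CH2:3][CH:7]=[CH2:9])=[CH2:1])O1>>C1COC([C:8](=[O:5])[CH2:1][CH2:9][CH:7]=[CH2:3])O1`. In it, C8 is the carbonyl carbon and O5 the carbonyl oxygen. The dioxolane ring stays on C8, with its atoms and connections as in the reactant. On the other side of C8 stands an unbranched chain of four carbons: C1 and C9 as methylene groups, then C7, then the terminal methylene carbon C3.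
45 reactions that we have computed ourselves make up a card of this reaction's class: each, as drawn, a Claisen-type [3,3]-sigmatropic rearrangement of an allyl vinyl or allyl aryl ether, sulfide or amine, each with a path that joins its two ends; all of them are computed here along the path that passes through a boat-shaped saddle point, and start from an allyl vinyl ether with at most one group, at position 2. Energies are electronic energies at ωB97M-V/def2-TZVP//B3LYP-D3(BJ)/def2-SVP in the gas phase; a barrier counts from the minimum at the reactant end of the path. The card's median barrier is 33.2 kcal/mol, and eight of ten of its barriers lie between 26.7 kcal/mol and 35.8 kcal/mol. With each member left out in turn, the median of the others misses its barrier by 2.0 kcal/mol on the mean and comes within two kcal/mol for 62% of them. Made without this reaction, the estimate is 33.1 kcal/mol. Calculated, the barrier is 34.9 kcal/mol. That lies inside the span of the card's middle eight tenths. The estimate came out 1.8 kcal/mol too low, a miss about as large as the card's mean error of 2.0 kcal/mol. At the saddle point, C1-C9 measures 2.39 Å to 2.53 Å in eight of ten of the card's reactions, 2.40 Å by the card's estimate and 2.40 Å in the calculation; O5-C3 measures 1.92 Å to 1.97 Å in eight of ten of the card's reactions, 1.94 Å by the card's estimate and 1.97 Å in the calculation. By how far its bonds have changed, this is a central transition state.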